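`O=[C:1]=[CH:7]F.CC(C)[CH:2]=[O:6]>>CC(C)[C@H:2]1[C@H:7](F)[C:1](=O)[O:6]1`

`C[Si](C)(C)[CH:7]=[C:1]=O.CC(C)[CH:2]=[O:6]>>CC(C)[C@H:2]1[C@H:7]([Si](C)(C)C)[C:1](=O)[O:6]1`

Taken from left to right as drawn, the one reaction is a [2+2] cycloaddition of a ketene with a carbonyl compound to a beta-lactone and so is the other.

The left-hand side of the fluoro member and of the trimethylsilyl member holds the same aldehyde, in which C2 bears an isopropyl group and a double bond to O6. Its partner in each member is a ketene, with C1 doubly bonded to C7 and to an unlabelled oxygen atom. The right-hand side of each member is one molecule, built on a four-membered ring with one oxygen atom in it. In ring order the atoms are C2, C7, C1 and O6, with a carbonyl oxygen on C1. The right-hand side has two bonds that the left-hand side lacks: C7-C2 forms and C1-O6 forms. Of the double bonds on the left-hand side, C7-C1 drops to a single bond and C2-O6 drops to a single bond. The two members differ in one group, the one on C7: a fluoro group in the fluoro member, and a trimethylsilyl group, attached through its silicon atom, in the trimethylsilyl member. On each side this group sits directly on C7, an atom whose bonds change. On the left-hand side C7 is the ketene carbon bearing the group and one hydrogen; on the right-hand side it is a ring carbon bonded to C1 and C2.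

Reaction energies are ranked with their signs, the more negative being the lower, and not ranked at 1.0 kcal/mol or less apart; what is compared throughout is the reaction energy at B3LYP-D3(BJ)/def2-SVP in the gas phase; the four numbers rest on the structures optimised at B3LYP-D3(BJ)/def2-SVP, on which the harmonic frequencies are computed at the same level; either member's reaction energy is a difference between the separate, relaxed molecules of the two sides: right-hand side less left-hand side; in the free energies the temperature is 298.15 K and each molecule is an ideal gas at 1 atm; a product that is one molecule has less free motion than the two reactants had, and only the free energy counts that loss of entropy. In electronic energy, -44.5 kcal/mol is computed as the reaction energy of the fluoro member, -26.8 kcal/mol as that of the trimethylsilyl member: the fluoro member is lower in reaction energy by 17.7 kcal/mol. Taken in free energy, the reaction energy is -26.4 kcal/mol in the fluoro member's case and -8.3 kcal/mol in the trimethylsilyl member's; the fluoro member's reaction energy is the lower of the two, by 18.1 kcal/mol. Subtracting the fluoro member's reaction energy from the trimethylsilyl member's gives the energy of a formal exchange: the trimethylsilyl member's reaction forwards, the fluoro member's backwards. The shifts from electronic energy to free energy are +18.1 kcal/mol (the fluoro member) and +18.5 kcal/mol (the trimethylsilyl member); with its sign, the difference is +17.7 kcal/mol before and +18.1 kcal/mol after the change, 0.4 kcal/mol apart. For 461 pairs from 357 reactions of the class, by size, reaction energies shift by 18.1 kcal/mol in the median and differences change by 0.3 kcal/mol; eight in ten differences change by no more than 0.7 kcal/mol; for the 393 pairs that can be ranked in electronic energy, the ranking in free energy is the same in 378, reversed in none and too close to call in 15; this pair was itself counted. Given a further pair from this class, estimate the difference in free energy by the one in electronic energy; eight times out of ten the two lie within 0.7 kcal/mol; the ranking is kept in 378 of 393 ranked pairs; one reaction energy alone shifts by 18.1 kcal/mol in the median, at least double the 0.3 kcal/mol of a difference; the accuracy of the harmonic treatment is not what these counts test. The rule, applied to this pair, misses by 0.4 kcal/mol, within the 0.7 kcal/mol allowed; and the fluoro member keeps the lower reaction energy from electronic energy to free energy.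

How often such an estimate holds was counted on some computed cases of the class; for further cases it may hold less often.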